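In `O=[c:9]1[o:3][c:7](-c2ccccc2)[n:6][n:1]1-c1cccnc1>>O=[C:9]=[O:3].c1ccc([C:7]#[N+:6][N-:1]c2cccnc2)cc1`, two bonds have to break, C7-O3 and N1-C9, and none has to form between atoms that start apart. The left side is a five-membered ring of C9, O3, C7, N6 and N1. C9 carries the exocyclic oxygen, C7 carries the phenyl group and N1 carries the pyridine ring. Cutting C7-O3 and N1-C9 takes C9 and O3 out of the ring, with that exocyclic oxygen, as one molecule of three atoms. C9-O3 rises to a double bond in that molecule. On the other side, C7, N6 and N1 stay joined as a chain, with the phenyl group at one end and the pyridine ring at the other. C7-N6 is drawn there as a triple bond, N6 bears a positive formal charge and N1 a negative one. As drawn, from left to right, this step is a loss of carbon dioxide from a 1,3,4-oxadiazol-2(3H)-one to a nitrile imine.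

The saddle point of this step and the minima on both sides were optimised at B3LYP-D3(BJ)/def2-SVP, and each further level named below is a single point on those geometries. How high does the saddle point stand above the ring? How far does that figure differ from one level to another, with the geometries held fixed? And what separates the two sides of the drawn equation? The level is B3LYP-D3(BJ)/def2-SVP in the gas phase and the energies are given in electronic energy, unless something else is named; a barrier is counted from the reactant at its lowest located minimum.

The shifts come ahead of the barriers, and the levels go by their names, one functional after another and, within a functional, one basis set after another. Staying with the same basis set, going from B3LYP-D3(BJ)/def2-SVP to B3LYP/def2-SVP//B3LYP-D3(BJ)/def2-SVP, in electronic energy in the gas phase, moves the barrier, counted from the reactant at its lowest located minimum, by 0.1 kcal/mol, which counts as about the same. Turning to a second functional and its first basis set, going from B3LYP-D3(BJ)/def2-SVP to ωB97X-D/6-311+G(d,p)//B3LYP-D3(BJ)/def2-SVP, in electronic energy in the gas phase, raises the barrier, counted from the reactant at its lowest located minimum, by 4.2 kcal/mol. With that functional on its second basis set, going from B3LYP-D3(BJ)/def2-SVP to ωB97X-D/def2-TZVP//B3LYP-D3(BJ)/def2-SVP, in electronic energy in the gas phase, raises the barrier, counted from the reactant at its lowest located minimum, by 5.7 kcal/mol. A third functional completes the series: going from B3LYP-D3(BJ)/def2-SVP to ωB97M-V/def2-TZVP//B3LYP-D3(BJ)/def2-SVP, in electronic energy in the gas phase, raises the barrier, counted from the reactant at its lowest located minimum, by 6.7 kcal/mol.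

Now the barriers themselves, in the same order of levels. The series opens with a 52.5 kcal/mol barrier in electronic energy above the reactant at its lowest located minimum at B3LYP-D3(BJ)/def2-SVP in the gas phase. Next stands a 52.4 kcal/mol barrier in electronic energy above the reactant at its lowest located minimum at B3LYP/def2-SVP//B3LYP-D3(BJ)/def2-SVP in the gas phase. The step then carries a 56.7 kcal/mol barrier in electronic energy above the reactant at its lowest located minimum at ωB97X-D/6-311+G(d,p)//B3LYP-D3(BJ)/def2-SVP in the gas phase. The series continues with a 58.2 kcal/mol barrier in electronic energy above the reactant at its lowest located minimum at ωB97X-D/def2-TZVP//B3LYP-D3(BJ)/def2-SVP in the gas phase. It closes with a 59.2 kcal/mol barrier in electronic energy above the reactant at its lowest located minimum at ωB97M-V/def2-TZVP//B3LYP-D3(BJ)/def2-SVP in the gas phase.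

The last question concerns the two sides of the equation, taken level by level in that order once more. The series opens with a reaction energy of 43.2 kcal/mol in electronic energy between the separate, relaxed molecules of the two sides at B3LYP-D3(BJ)/def2-SVP in the gas phase. Next stands a reaction energy of 38.0 kcal/mol in electronic energy between the separate, relaxed molecules of the two sides at B3LYP/def2-SVP//B3LYP-D3(BJ)/def2-SVP in the gas phase. The step then carries a reaction energy of 43.6 kcal/mol in electronic energy between the separate, relaxed molecules of the two sides at ωB97X-D/6-311+G(d,p)//B3LYP-D3(BJ)/def2-SVP in the gas phase. The series continues with a reaction energy of 43.0 kcal/mol in electronic energy between the separate, relaxed molecules of the two sides at ωB97X-D/def2-TZVP//B3LYP-D3(BJ)/def2-SVP in the gas phase. It closes with a reaction energy of 47.9 kcal/mol in electronic energy between the separate, relaxed molecules of the two sides at ωB97M-V/def2-TZVP//B3LYP-D3(BJ)/def2-SVP in the gas phase.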